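`FC(F)(F)[C:4]#[CH:3].C[S:7][OH:2]>>C[S@@:7](/[CH:3]=[CH:4]/C(F)(F)F)=[O:2]`

`COC(=O)c1ccc([C:4]#[CH:3])cc1.C[S:7][OH:2]>>COC(=O)c1ccc(/[CH:4]=[CH:3]/[S@:7](C)=[O:2])cc1`

The two reactions shown share their class: either one, taken from left to right as drawn, is a syn addition of a sulfenic acid to an alkyne over five centres, giving the vinyl sulfoxide.

Both reactions use the same sulfenic acid, `C[S:7][OH:2]`: a methyl group on sulfur S7, with S7 bonded to O2 and O2 carrying H2. That is one of the two molecules on the left-hand side. The other is a terminal alkyne, with C3 bearing its own hydrogen and C4 bearing the group that varies. In the trifluoromethyl member this alkyne is `C#CC(F)(F)F`; in the 4-(methoxycarbonyl)phenyl member it is `C#Cc1ccc(C(=O)OC)cc1`. The right-hand side holds a single molecule, the vinyl sulfoxide: `C[S@](=O)/C=C/C(F)(F)F` for the trifluoromethyl member and `COC(=O)c1ccc(/C=C/[S@](C)=O)cc1` for the 4-(methoxycarbonyl)phenyl member.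

The bond changes are the same in both reactions. The right-hand side has two bonds that the left-hand side lacks, C4-H2 and C3-S7. O2-H2 is gone. C4-C3 is drawn as a triple bond on the left and a double bond on the right, and the sulfur-oxygen bond is drawn as a single bond on the left and a double bond on the right.

The one group changed is the substituent on C4. In the trifluoromethyl member, C4 is bonded to the carbon of the trifluoromethyl group. In the 4-(methoxycarbonyl)phenyl member, C4 is bonded to a carbon of the benzene ring, and the ester group stands para to that ring carbon. On both sides of each reaction the group sits directly on C4, an atom whose bonds change, and next to C3, which carries the sulfur on the right.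

In the solvent model no structure is relaxed again: reactants and products stand as optimised in the gas phase; right-hand side less left-hand side, taken between the separate, relaxed molecules of the two sides: that is either member's reaction energy; the four reaction energies are electronic energies, computed at B3LYP-D3(BJ)/def2-SVP; lower means further towards the negative; at 1.0 kcal/mol or less apart, two reaction energies are too close to call.

Taken in the gas phase, the reaction energy is -32.3 kcal/mol in the trifluoromethyl member's case and -26.5 kcal/mol in the 4-(methoxycarbonyl)phenyl member's; the trifluoromethyl member's reaction energy is the lower of the two, by 5.8 kcal/mol.

For the reaction energy in a conductor-like polarizable continuum model of toluene the calculation returns -32.5 kcal/mol for the trifluoromethyl member and -26.6 kcal/mol for the 4-(methoxycarbonyl)phenyl member: the trifluoromethyl member is lower in reaction energy by 5.9 kcal/mol.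

On paper, the 4-(methoxycarbonyl)phenyl member's reaction forwards and the trifluoromethyl member's backwards add up to an exchange, whose energy is the 4-(methoxycarbonyl)phenyl member's reaction energy less the trifluoromethyl member's.

The step from the gas phase to the conductor-like model of toluene changes the reaction energy of the trifluoromethyl member by -0.2 kcal/mol and that of the 4-(methoxycarbonyl)phenyl member by -0.1 kcal/mol: the difference goes from +5.8 kcal/mol to +5.9 kcal/mol, a change of 0.1 kcal/mol.

For this class the count runs over 217 pairs, which draw on 172 reactions: 0.3 kcal/mol is the median size of a difference's change, 0.5 kcal/mol that of a reaction energy's shift; in eight pairs out of ten the change is 0.5 kcal/mol or less; 144 pairs can be ranked in the gas phase, and in the conductor-like model of toluene the ranking is unchanged in 137, reversed in none and lost, as too close, in 7; this pair was itself counted.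

For one more pair from the class, carry the difference in the gas phase over unchanged; eight times out of ten the difference in the conductor-like model of toluene lies within 0.5 kcal/mol of that; in 137 of the 144 ranked pairs the lower member stays the same; one reaction energy alone shifts by 0.5 kcal/mol in the median, more than the 0.3 kcal/mol of a difference but short of double; whether the continuum model is right in itself, these counts do not say.

Held against that rule, this pair's difference changes by 0.1 kcal/mol, within the rule's 0.5 kcal/mol; in the gas phase as in the conductor-like model of toluene, the lower reaction energy belongs to the trifluoromethyl member.

How often such an estimate holds was counted on some computed cases of the class; for further cases it may hold less often.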